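The opening question is which bonds are made and broken in this step: `C=C/C=C/[c:4]1o[cH:2][cH:1][cH:7]1.O=C[C:9](F)=[CH2:6]>>C=C/C=C/[C@@:4]12O[C@@H:2]([CH:1]=[CH:7]1)[C@:9](F)(C=O)[CH2:6]2`. Two bonds form, C4-C6 and C2-C9. C4 and C2 are the two ring carbons joined to the ring oxygen, and C4 also carries the dienyl chain. C6 is the methylene end of the partner, and C9 bears the fluorine and the formyl group. No bond is drawn as breaking, yet the drawn bonding has to shift: C6-C9 drops to a single bond, C4-C7 and C1-C2 each drop to a single bond, and C7-C1 rises to a double bond. In the product the ring oxygen bridges C4 and C2, and the dienyl chain stands unchanged on C4.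

The step drawn here, read from left to right, is a Diels-Alder reaction.

At the saddle point the reacting atoms form a ring of six atoms, in the exo arrangement and with the carbonyl group s-cis. What still has to be known? How high is the barrier, what is the reaction energy, and how much does each number depend on the level of theory? The saddle point and the minima on both sides were optimised at B3LYP-D3(BJ)/def2-SVP, and each other level here is a single point on those geometries.

The level is B3LYP-D3(BJ)/def2-SVP in the gas phase, the energies are given in electronic energy and a barrier is counted from the separated molecules, unless something else is named. For the climb itself, the calculation finds an 18.3 kcal/mol barrier in electronic energy above the separated molecules at B3LYP-D3(BJ)/def2-SVP in the gas phase. For the two sides of the step, there is a reaction energy that comes to -1.7 kcal/mol in electronic energy between the separate, relaxed molecules of the two sides at B3LYP-D3(BJ)/def2-SVP in the gas phase.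

A sceptic asks next what another level makes of the same structures. What does a single point at M06-2X/6-311+G(d,p) report? The answer is an 18.3 kcal/mol barrier in electronic energy above the separated molecules at M06-2X/6-311+G(d,p)//B3LYP-D3(BJ)/def2-SVP in the gas phase. The two sides then stand at a reaction energy that comes to -8.0 kcal/mol in electronic energy between the separate, relaxed molecules of the two sides at M06-2X/6-311+G(d,p)//B3LYP-D3(BJ)/def2-SVP in the gas phase. How large is the shift? Here, in electronic energy in the gas phase, the change from B3LYP-D3(BJ)/def2-SVP to M06-2X/6-311+G(d,p)//B3LYP-D3(BJ)/def2-SVP moves the barrier, counted from the separated molecules, by 0.0 kcal/mol: the two values count as about the same.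

The same basis set comes with ωB97X-D/6-311+G(d,p), so that level is the next to ask. Its single point yields a 20.3 kcal/mol barrier in electronic energy above the separated molecules at ωB97X-D/6-311+G(d,p)//B3LYP-D3(BJ)/def2-SVP in the gas phase. For the two sides it yields a reaction energy that comes to -8.0 kcal/mol in electronic energy between the separate, relaxed molecules of the two sides at ωB97X-D/6-311+G(d,p)//B3LYP-D3(BJ)/def2-SVP in the gas phase. And the shift? Here, in electronic energy in the gas phase, the change from B3LYP-D3(BJ)/def2-SVP to ωB97X-D/6-311+G(d,p)//B3LYP-D3(BJ)/def2-SVP raises the barrier, counted from the separated molecules, by 2.0 kcal/mol.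

One level remains, PBE0-D3(BJ)/def2-TZVP, with a basis set of its own. The saddle point there carries a 16.7 kcal/mol barrier in electronic energy above the separated molecules at PBE0-D3(BJ)/def2-TZVP//B3LYP-D3(BJ)/def2-SVP in the gas phase. The two sides come out at a reaction energy that comes to -7.5 kcal/mol in electronic energy between the separate, relaxed molecules of the two sides at PBE0-D3(BJ)/def2-TZVP//B3LYP-D3(BJ)/def2-SVP in the gas phase. What is the last shift? Here, in electronic energy in the gas phase, the change from B3LYP-D3(BJ)/def2-SVP to PBE0-D3(BJ)/def2-TZVP//B3LYP-D3(BJ)/def2-SVP lowers the barrier, counted from the separated molecules, by 1.6 kcal/mol.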